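How far can the median of a class stand in for one of its members? I want to see this on one case, starting from the drawings and bringing in the numbers when the questions come up.

The case is `C[C@@H]1[N:9]([CH3:6])[C@@H:7]1C>>C[C@@H]1[N+:9]([CH2-:6])=[C:7]1C.[H][H]`. The reactant `C[C@@H:7]1[C@H](C)[N:9]1[CH3:6]` is a ring of three atoms, two carbons and the nitrogen N9. N9 carries the carbon C6, and H6 is one of the hydrogens on C6. C7 is a ring carbon bonded to N9, and it carries H7. On the product side there are two species, `[CH2-:6][N+:9]1=[C:7](C)[C@@H]1C` and `[H][H]`. Reading across the arrow: C6-H6 breaks and C7-H7 breaks. H7-H6 forms, and these two hydrogens leave as a molecule of their own. What stays has a formal negative charge on C6 and a formal positive charge on N9. As drawn, C7-N9 rises to a double bond. The reacting atoms H6, C6, N9, C7 and H7 form a ring of five atoms at the transition state.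

By what does this reaction belong with others? The class is defined by the bonds that form, break and change their bond order (H7-H6 forms, C6-H6 and C7-H7 break, and N9-C6 and C7-N9 change their bond order), by one reactant molecule and by the data set of Grambow, Pattanaik and Green, computed anew at B3LYP-D3(BJ)/def2-SVP; nothing else is shared by rule. The numbers of the class are counted over 35 of the reactions of this class from the data set of Grambow, Pattanaik and Green that we have computed anew, each with a path of our own that joins its two ends.

Before the energies, the convention: what follows is electronic energy at ωB97M-V/def2-TZVP on geometries from B3LYP-D3(BJ)/def2-SVP in the gas phase wherever nothing else is named, with each barrier counted from the minimum at the reactant end of the path. How high is the middle of the distribution? Counted over that set, there is a median barrier of the class of 89.1 kcal/mol in electronic energy above the minimum at the reactant end of the path. That median is the anchor, a number about the set and not about my molecule.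

What does the card say for this reaction when the reaction itself is kept out of the count? Here the class card's estimate of 89.0 kcal/mol for the barrier in electronic energy above the minimum at the reactant end of the path at ωB97M-V/def2-TZVP//B3LYP-D3(BJ)/def2-SVP in the gas phase, made without this reaction, came out 0.8 kcal/mol too low. How large are such misses over the set? The leave-out test comes to a mean absolute error of 5.1 kcal/mol for the card's own estimate of the barrier in electronic energy (the median of the other members), each member left out in turn.

Now the reaction's own energies. For this step the optimised path has a barrier of 89.8 kcal/mol in electronic energy above the minimum at the reactant end of the path at ωB97M-V/def2-TZVP//B3LYP-D3(BJ)/def2-SVP in the gas phase. How much of that climb is given back on the product side? The two end points are separated by a reaction energy of 77.6 kcal/mol in electronic energy between the minima at the two ends of the path at ωB97M-V/def2-TZVP//B3LYP-D3(BJ)/def2-SVP in the gas phase. Where on the path does the saddle point lie? For words on how far a bond has changed, by bond order is meant the Wiberg bond order in the IAO basis, at B3LYP-D3(BJ)/def2-SVP. On that scale the transition state is late, and H7-H6, C6-H6 and C7-H7 are about equally far along at the transition state.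

Lengths, to finish. How long are the new bond and the breaking bond at C6 across the set? The transition states there show a median H7-H6 length of 0.90 Å at the transition states of the class and a median C6-H6 length of 1.89 Å. For the spread of the breaking bond I note a 10th-percentile C6-H6 length of 1.73 Å and a 90th-percentile C6-H6 length of 2.01 Å. My own saddle point has lengths of 0.89 Å for H7-H6 and 1.92 Å for C6-H6 and 1.74 Å for C7-H7 at the transition state. How did the card do bond by bond? For the hydrogen pair, the class card's estimate of 0.90 Å for H7-H6 at the transition state, made without this reaction, came out 0.01 Å too long. For the bond at the exocyclic carbon, the class card's estimate of 1.88 Å for C6-H6 at the transition state, made without this reaction, came out 0.04 Å too short. For the bond at the ring carbon, the class card's estimate of 1.72 Å for C7-H7 at the transition state, made without this reaction, came out 0.02 Å too short. Which of the two breaking bonds is the more stretched in this reaction? In the optimised structure C7-H7 at the transition state, 1.74 Å, is shorter than C6-H6, 1.92 Å.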